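In `[CH:7]#[N+:6][NH-:3].C1C[C:4](=[O:1])CCO1>>C1C[C:4]2(CCO1)[NH:3][N:6]=[CH:7][O:1]2`, two bonds have to be made, C7-O1 and N3-C4; O1-C4 drops to a single bond, and C7-N6, triple on the left, is double on the right. The step drawn here, read from left to right, is a 1,3-dipolar cycloaddition of a nitrile imine to a carbonyl group. The nitrile imine `[CH:7]#[N+:6][NH-:3]` is a chain of three heavy atoms: C7 carries one hydrogen, N6 carries the formal positive charge, and N3, singly bonded to N6, carries one hydrogen and the formal negative charge. The carbonyl partner `[O:1]=[C:4]1CCOCC1` is a saturated six-membered ring of five carbons and one oxygen. Its carbonyl carbon C4 stands across the ring from that ring oxygen, a methylene group lies on each side of C4, and O1 is the carbonyl oxygen. The product side holds one neutral molecule, `[CH:7]1=[N:6][NH:3][C:4]2(CCOCC2)[O:1]1`, with no formal charge on N6 or N3. Its new five-membered ring consists of O1, C7, N6, N3 and C4. C4 bears O1, N3 and its two methylene groups, and it is the one atom shared by the new ring and the six-membered ring. Both levels are run on one set of geometries, from B3LYP-D3(BJ)/def2-SVP; electronic energies in the gas phase are used throughout; a reaction energy is the difference between the separate, relaxed molecules of the two sides. At M06-2X/def2-TZVP this step's reaction energy is -55.2 kcal/mol; at ωB97M-V/def2-TZVP it is -56.9 kcal/mol: the reaction energy shifts by -1.7 kcal/mol. For this class (67 counted steps), the median shift is -2.0 kcal/mol and eight of ten fall between -2.9 kcal/mol and -1.3 kcal/mol; this step, one of those counted, lies inside that span. With a further step of this class in hand, take 2.0 kcal/mol off its reaction energy at M06-2X/def2-TZVP to estimate the one at ωB97M-V/def2-TZVP, with a margin of 0.9 kcal/mol, that span's farthest reach from its median; it is the shift's spread that the margin measures: how near either level comes to the true value is another matter. This step by the rule: -55.2 kcal/mol less 2.0 kcal/mol comes to -57.2 kcal/mol; the value computed at ωB97M-V/def2-TZVP is -56.9 kcal/mol, 0.3 kcal/mol away, inside the margin.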